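`Cl[C:6]([CH:1]=[CH2:3])=[CH2:7].O=C1C=C(Br)C(=O)[CH:4]=[CH:9]1`

What does replacing the chloro group on C6 of the diene by a trifluoromethyl group do to the cycloaddition with the bromoquinone `O=C1[CH:9]=[CH:4]C(=O)C(Br)=C1`?

As drawn, the chloro member has the diene `[CH2:3]=[CH:1][C:6](=[CH2:7])Cl` and the trifluoromethyl member has the diene `[CH2:3]=[CH:1][C:6](=[CH2:7])C(F)(F)F`; the group sits on C6 in each. C6 is joined to C1 and C7, and it takes no new bond to the quinone. Two bonds form, C3-C4 and C7-C9, and a ring closes through C3, C1, C6, C7, C9 and C4. C1-C6 rises to a double bond, while C3-C1, C6-C7 and C4-C9 each drop to a single bond. C7 is bonded to C6, the carbon that bears the changed group, and C3 lies two bonds from C6. The bromine sits on the quinone double bond that stays intact.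

From these structures the forecaster reasoned that the quinone would draw electron density out of the diene. The barrier should then depend on how readily the diene gives up that density. Chlorine was thought to pull density through the sigma framework and push some back through its lone pairs. The forecaster argued that the trifluoromethyl group would withdraw density with no such return, which would make its diene a poorer partner. The forecaster concluded that the chloro member would have the lower barrier and that the gap would favour it.

Unless something else is named, an energy here is an electronic energy at ωB97M-V/def2-TZVP on geometries from B3LYP-D3(BJ)/def2-SVP in the gas phase, and a barrier is counted from the separated molecules. The blind forecast that the chloro member would have the lower barrier does not hold: the barrier in electronic energy above the separated molecules at ωB97M-V/def2-TZVP//B3LYP-D3(BJ)/def2-SVP in the gas phase for the chloro member, 13.0 kcal/mol, is higher than that for the trifluoromethyl member, 11.7 kcal/mol. On the size of the gap, the blind forecast of 2.5 kcal/mol for the gap by which the chloro member would lie below the other, both barriers taken in electronic energy above the separated molecules at ωB97M-V/def2-TZVP//B3LYP-D3(BJ)/def2-SVP in the gas phase, came out 3.8 kcal/mol too large. Stated from one member to the other, the barrier in electronic energy above the separated molecules at ωB97M-V/def2-TZVP//B3LYP-D3(BJ)/def2-SVP in the gas phase of the trifluoromethyl member lies 1.3 kcal/mol below that of the chloro member.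

The transition state of each member is endo, with the reacting atoms in a ring of six atoms. The lengths of the two forming bonds come next. C7-C9 at the transition state of the chloro member, 2.21 Å, is shorter than C3-C4, 2.28 Å. C7-C9 at the transition state of the trifluoromethyl member, 2.23 Å, is shorter than C3-C4, 2.27 Å.

Turning from lengths to progress, bond orders are Wiberg bond orders in the IAO basis, at B3LYP-D3(BJ)/def2-SVP. At the transition state of the trifluoromethyl member, C7-C9 and C3-C4 are about equally far along. Between the members, the two members are about the same in the C3-C4 distance, the C7-C9 distance, the share of its change in bond order that C3-C4 has made and the share of its change in bond order that C7-C9 has made, all at the transition state. For the position of the saddle point on the path, the transition state is early in both members.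

The step ends in `O=C1C=C(Br)C(=O)[C@@H]2CC=C(Cl)C[C@H]12` for the chloro member and `O=C1C(Br)=CC(=O)[C@@H]2CC(C(F)(F)F)=CC[C@H]12` for the trifluoromethyl member. The reaction energy in electronic energy between the separate, relaxed molecules of the two sides at ωB97M-V/def2-TZVP//B3LYP-D3(BJ)/def2-SVP in the gas phase for the trifluoromethyl member, -47.7 kcal/mol, is lower than that for the chloro member, -45.9 kcal/mol. A second pair of barriers closes the answer: the barrier in electronic energy above the separated molecules at B3LYP-D3(BJ)/def2-SVP in the gas phase for the trifluoromethyl member, 4.5 kcal/mol, is lower than that for the chloro member, 5.8 kcal/mol.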